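Which of the numbers people quote is really the barrier of this step?

Let us start with the molecules. In `CC(C)(c1cccc(Cl)c1)[C:6]#[CH:5]` the triple bond joins C5, which bears one hydrogen, to C6, and C6 is bonded to a carbon with two methyl groups and a chlorophenyl ring. In `C[B:8](Cl)[Cl:1]` the boron atom B8 carries a methyl group and two chlorines, one of them Cl1. The step as drawn is `CC(C)(c1cccc(Cl)c1)[C:6]#[CH:5].C[B:8](Cl)[Cl:1]>>CC(C)(c1cccc(Cl)c1)/[C:6](=[CH:5]/[B:8](C)Cl)[Cl:1]`. The step drawn here, read from left to right, is a haloboration of an alkyne, boron and the halogen adding to one side over four centres. Reading the two sides, C5-B8 forms, C6-Cl1 forms, and B8-Cl1 breaks.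

Between the two ends stands one saddle point, and your question comes down to this: how high is it, in which kind of energy, and counted from where?

Let us settle a convention: the level is ωB97M-V/def2-TZVP//B3LYP-D3(BJ)/def2-SVP in the gas phase, the energies are given in electronic energy and a barrier is counted from the separated molecules, unless something else is named. The calculation arrives at a barrier that comes to 12.2 kcal/mol above the separated molecules, in electronic energy at ωB97M-V/def2-TZVP//B3LYP-D3(BJ)/def2-SVP in the gas phase.

Now we go through the kinds of energy in turn. Zero-point energy is the vibrational energy that a molecule retains even in its ground vibrational state. Once it is included, the saddle point stands at a barrier that comes to 12.9 kcal/mol above the separated molecules, in electronic energy with zero-point energy at ωB97M-V/def2-TZVP//B3LYP-D3(BJ)/def2-SVP in the gas phase. At B3LYP-D3(BJ)/def2-SVP in the gas phase, electronic energy with zero-point energy in place of electronic energy moves the barrier, counted from the separated molecules, by 0.7 kcal/mol: the two values count as about the same. Enthalpy is the next kind, and here we meet a barrier that comes to 12.5 kcal/mol above the separated molecules, in enthalpy at ωB97M-V/def2-TZVP//B3LYP-D3(BJ)/def2-SVP in the gas phase. At B3LYP-D3(BJ)/def2-SVP in the gas phase, enthalpy in place of electronic energy moves the barrier, counted from the separated molecules, by 0.3 kcal/mol: the two values count as about the same.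

Free energy comes next, and its harmonic treatment yields a barrier that comes to 25.4 kcal/mol above the separated molecules, in free energy (harmonic, 1 atm) at ωB97M-V/def2-TZVP//B3LYP-D3(BJ)/def2-SVP in the gas phase. At B3LYP-D3(BJ)/def2-SVP in the gas phase, free energy (harmonic, 1 atm) in place of electronic energy raises the barrier, counted from the separated molecules, by 13.2 kcal/mol. The treatment of the low modes is a further choice, and it brings a barrier that comes to 26.8 kcal/mol above the separated molecules, in free energy (low modes after Grimme, 1 atm) at ωB97M-V/def2-TZVP//B3LYP-D3(BJ)/def2-SVP in the gas phase. The standard state is the last choice on this route. For the harmonic treatment, the change of standard state brings a barrier that comes to 23.6 kcal/mol above the separated molecules, in free energy (harmonic, 1 M) at ωB97M-V/def2-TZVP//B3LYP-D3(BJ)/def2-SVP in the gas phase. With the low modes after Grimme, the same change brings a barrier that comes to 25.0 kcal/mol above the separated molecules, in free energy (low modes after Grimme, 1 M) at ωB97M-V/def2-TZVP//B3LYP-D3(BJ)/def2-SVP in the gas phase.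

So far every number has started from the separated molecules. The two partners also form a complex, and that minimum at the reactant end of the path is a zero of its own. From it, the calculation has a barrier that comes to 18.4 kcal/mol above the complex of the two partners, in electronic energy at ωB97M-V/def2-TZVP//B3LYP-D3(BJ)/def2-SVP in the gas phase. The same zero, with the low modes after Grimme, brings a barrier that comes to 19.6 kcal/mol above the complex of the two partners, in free energy (low modes after Grimme, 1 atm) at ωB97M-V/def2-TZVP//B3LYP-D3(BJ)/def2-SVP in the gas phase. How far apart do the two zeros lie? Counted from the complex of the two partners the barrier in electronic energy at B3LYP-D3(BJ)/def2-SVP in the gas phase is 9.0 kcal/mol higher than counted from the separated molecules. One caution: in a basis of this size each partner borrows the other's basis functions once the two are close, which lowers the complex and the transition state by a few kcal/mol against the separated molecules (basis-set superposition).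

Where does the step lead? The path ends with a reaction energy of -11.5 kcal/mol between the minima at the two ends of the path, in electronic energy at ωB97M-V/def2-TZVP//B3LYP-D3(BJ)/def2-SVP in the gas phase. The step also has a reaction energy of -12.9 kcal/mol between the minima at the two ends of the path, in electronic energy at B3LYP-D3(BJ)/def2-SVP in the gas phase.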